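On the left of `c1ccc([C:9]#[N+:4][S-:1])cc1.COC[C:8]#[CH:2]>>COC[c:8]1[c:9](-c2ccccc2)[n:4][s:1][cH:2]1`, a phenyl ring sits on C9, C9 is bonded to the formally positive N4, and N4 to the formally negative S1. In the alkyne, C8 bears a methoxymethyl group and C2 bears a hydrogen. Two bonds form, C9-C8 and S1-C2. The product `COCc1csnc1-c1ccccc1` is a five-membered ring with the phenyl and methoxymethyl groups on neighbouring carbons. The step drawn here, read from left to right, is a 1,3-dipolar cycloaddition of a nitrile sulfide to an alkyne.

The forecaster reasoned that this dipole would sit high in energy and should therefore react with a low barrier. The forecaster judged the alkyne to be unactivated. The forecaster expected the phenyl-bearing C9 meeting the substituted C8 to be the less favourable of the two orientations. The barrier should then lie somewhat above what an ideally matched partner would give. The forecaster reasoned that the reaction energy should be strongly negative, since pi bonds would be traded for sigma bonds, an aromatic ring would appear and the weak dipole would be consumed.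

For the numbers that follow, here the level is ωB97M-V/def2-TZVP//B3LYP-D3(BJ)/def2-SVP in the gas phase, energies are told in electronic energy and a barrier is measured from the separated molecules, save where something else is named. The calculation finds a 10.8 kcal/mol barrier in electronic energy above the separated molecules at ωB97M-V/def2-TZVP//B3LYP-D3(BJ)/def2-SVP in the gas phase. The blind forecast of 14.0 kcal/mol for the barrier in electronic energy above the separated molecules at ωB97M-V/def2-TZVP//B3LYP-D3(BJ)/def2-SVP in the gas phase was 3.2 kcal/mol too high.

That count starts from the separated molecules. The reactant end of the path is a minimum of its own. The path from there carries a 16.6 kcal/mol barrier in electronic energy above the complex of the two partners at ωB97M-V/def2-TZVP//B3LYP-D3(BJ)/def2-SVP in the gas phase. The two starting points also stand apart on the level that produced the geometries. Counted from the complex of the two partners the barrier in electronic energy at B3LYP-D3(BJ)/def2-SVP in the gas phase is 7.0 kcal/mol higher than counted from the separated molecules. One caution: in a basis of this size each partner borrows the other's basis functions once the two are close, which lowers the complex and the transition state by a few kcal/mol against the separated molecules (basis-set superposition).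

The geometries now stay fixed while the level changes. On the geometries optimised at B3LYP-D3(BJ)/def2-SVP, the saddle point's and those of the minima on both sides, the barrier in electronic energy above the separated molecules in the gas phase comes to 7.1 kcal/mol at B3LYP-D3(BJ)/def2-SVP, 15.4 kcal/mol at B3LYP/6-31G(d), 7.0 kcal/mol at B3LYP-D3(BJ)/6-31G(d), 12.7 kcal/mol at ωB97X-D/def2-TZVP and 10.8 kcal/mol at ωB97M-V/def2-TZVP. Each of three levels can then be set against the one that gave the geometries. In the first comparison, going from B3LYP-D3(BJ)/def2-SVP to B3LYP/6-31G(d)//B3LYP-D3(BJ)/def2-SVP, in electronic energy in the gas phase, raises the barrier, counted from the separated molecules, by 8.3 kcal/mol. Adding the second, going from B3LYP-D3(BJ)/def2-SVP to B3LYP-D3(BJ)/6-31G(d)//B3LYP-D3(BJ)/def2-SVP, in electronic energy in the gas phase, moves the barrier, counted from the separated molecules, by 0.1 kcal/mol: the two values count as about the same. Lastly, going from B3LYP-D3(BJ)/def2-SVP to ωB97X-D/def2-TZVP//B3LYP-D3(BJ)/def2-SVP, in electronic energy in the gas phase, raises the barrier, counted from the separated molecules, by 5.6 kcal/mol.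

The step leads on to the isothiazole ring of the product. The path ends with a reaction energy of -80.4 kcal/mol in electronic energy between the minima at the two ends of the path at ωB97M-V/def2-TZVP//B3LYP-D3(BJ)/def2-SVP in the gas phase. It also has a reaction energy of -72.7 kcal/mol in electronic energy between the minima at the two ends of the path at B3LYP-D3(BJ)/def2-SVP in the gas phase. The step shows a reaction energy of -87.1 kcal/mol in electronic energy between the separate, relaxed molecules of the two sides at ωB97M-V/def2-TZVP//B3LYP-D3(BJ)/def2-SVP in the gas phase. The blind forecast of -78.0 kcal/mol for the reaction energy in electronic energy between the separate, relaxed molecules of the two sides at ωB97M-V/def2-TZVP//B3LYP-D3(BJ)/def2-SVP in the gas phase was 9.1 kcal/mol too high.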